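Which bonds do you have to make and which do you have to break, atom by atom, to cross this reaction: `C[C:2]#[N+:3][N-:9]/[C:6](C)=[N:8]/c1cccnc1>>C[c:2]1[n:3][n:9][c:6](C)[n:8]1-c1cccnc1`? The step drawn here, read from left to right, is a ring closure of an N-imidoyl nitrile imine to a 4H-1,2,4-triazole. You make one bond, C2-N8, and it closes the ring. Which bond do you break outright? None in the drawing; the other changes are changes of bond type. Now look at the left side, where the reactant is an open chain between C2 and N8. C2 carries a methyl group and a triple bond to N3, which has a formal plus charge. N3 is joined to N9, which has a formal minus charge, and N9 is joined to C6. C6 carries the second methyl group and a double bond to N8, and N8 carries a pyridine ring, attached through the ring carbon next but one to the ring nitrogen. What do you find on the right side? The product has no formal charges, and its five-membered ring holds two carbons and three nitrogens. Write that ring with localised bonds and you see three changes: C2-N3 drops from a triple to a double bond, N9-C6 rises to a double bond, and C6-N8 drops to a single bond. N8 now has three single bonds: to C2, to C6 and to the pyridine ring. A reaction energy is the difference between the reactant and the product, each at its lowest located minimum; both levels are run on one set of geometries, from B3LYP-D3(BJ)/def2-SVP; all energies are electronic energies in the gas phase. This step's reaction energy reads -49.8 kcal/mol at B3LYP-D3(BJ)/def2-SVP and -48.8 kcal/mol at B3LYP-D3(BJ)/def2-TZVP, a shift of +1.0 kcal/mol. For this class (33 counted steps), the median shift is +1.2 kcal/mol and eight of ten fall between +1.0 kcal/mol and +2.2 kcal/mol; this step is among those counted and lies at the lower end of that span. Given a further step of the class, the estimate of the reaction energy at B3LYP-D3(BJ)/def2-TZVP is the value at B3LYP-D3(BJ)/def2-SVP plus 1.2 kcal/mol, usually to within 1.0 kcal/mol (how far the span above reaches from its median); what the margin covers is the shift's spread among the counted steps, not the error of either level. This step by the rule: -49.8 kcal/mol plus 1.2 kcal/mol comes to -48.6 kcal/mol; the calculation at B3LYP-D3(BJ)/def2-TZVP has -48.8 kcal/mol, 0.2 kcal/mol away, inside the margin.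

How often such an estimate holds was counted on some computed cases of the class; for further cases it may hold less often.

With the geometries unchanged, a better level, ωB97M-V/def2-TZVP, gives this step a reaction energy of -57.4 kcal/mol.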